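Two groups sit on the benzene ring of `CC(=O)OCc1cc[c:6](-[c:8]2[n:7][o:1][c:9](=O)[o:2]2)cc1`, para to each other: on one side a methylene carbon that carries an acetate ester through its oxygen, on the other, at the ring carbon C6, a five-membered heterocycle joined through its carbon C8. The step as drawn is `CC(=O)OCc1cc[c:6](-[c:8]2[n:7][o:1][c:9](=O)[o:2]2)cc1>>CC(=O)OCc1cc[c:6]([N:7]=[C:8]=[O:2])cc1.O=[C:9]=[O:1]`. The step drawn here, read from left to right, is a loss of carbon dioxide from a dioxazolone to an isocyanate (the Lossen type).

Going round the heterocycle from C8, the ring atoms are N7, O1, C9 and O2, and O2 closes back onto C8. C8 has three neighbours, namely C6, N7 and O2, and it is drawn with no hydrogen. N7 has two neighbours, C8 and O1, and bears no substituent. C9 lies between the two ring oxygens O1 and O2 and carries a carbonyl oxygen outside the ring. The two neighbours of C6 within the benzene ring are unsubstituted carbons.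

One product, `CC(=O)OCc1cc[c:6]([N:7]=[C:8]=[O:2])cc1`, is the isocyanate, in which C6 carries N7, N7 is joined to C8, and C8 to O2. The other product, `O=[C:9]=[O:1]`, is carbon dioxide, built from C9, O1 and the carbonyl oxygen. One new bond stands on the product side: C6-N7 forms. Three bonds of the reactant are gone: C6-C8 breaks, N7-O1 breaks and C9-O2 breaks. C8-O2 rises to a double bond in the isocyanate, and O1-C9 rises to a double bond in carbon dioxide.

The energies are electronic, in the gas phase; both levels are run on one set of geometries, from B3LYP-D3(BJ)/def2-SVP; each reaction energy is taken between the separate, relaxed molecules of the two sides. This step's reaction energy is -44.7 kcal/mol at B3LYP/def2-SVP and -41.2 kcal/mol at B3LYP-D3(BJ)/def2-SVP: a shift of +3.5 kcal/mol. In this class, with 256 steps counted, the shift has its median at +3.5 kcal/mol; +3.2 kcal/mol to +4.2 kcal/mol holds eight of ten; this step, one of those counted, lies inside that span. Given a further step of the class, the estimate of the reaction energy at B3LYP-D3(BJ)/def2-SVP is the value at B3LYP/def2-SVP plus 3.5 kcal/mol, with a margin of 0.7 kcal/mol, as far as that span reaches from the median; what the margin covers is the shift's spread among the counted steps, not the error of either level. Worked on this step, -44.7 kcal/mol plus 3.5 kcal/mol makes -41.2 kcal/mol: the value at B3LYP-D3(BJ)/def2-SVP, to the tenth.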